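Start with what you can read off the drawing, and look at which groups sit on the reacting atoms: `[CH3:5][OH:4].N#CC[N:7]=[CH2:1]>>[CH2:5]=[O:4].N#CC[NH:7][CH3:1]`. On the left-hand molecule, C5 carries the oxygen O4 and the hydrogen H5, and O4 in turn carries H4. In the other molecule, C1 is a methylene end, joined by a double bond to N7, and N7 bears a methylene group that holds the cyano group. Which bonds must change? Two bonds form, H5-C1 and H4-N7, and two break, H5-C5 and O4-H4. C5-O4 rises to a double bond, and C1-N7 drops to a single bond. The step drawn here, read from left to right, is an uncatalysed transfer of two hydrogens from an alcohol to an imine.

What would you forecast from these structures alone? The forecaster reasoned that H5 would leave C5 as a hydride and that this would be costly. It reasoned that nothing but the lone pairs of O4 would help C5 at that moment. The forecaster thought the main cost would be the partial cleavage of two sigma bonds. It reasoned that the cyano group would make C1 a better target for the hydride. The forecaster expected the proton H4 to move readily toward the lone pair of N7. It reasoned that O4-H4 would therefore stretch first. The polarization from that stretch should then push H5 onto C1 in a second phase, so the path would run in two stages. The forecaster judged that the transition state would be central.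

Now you can open the calculation. Keep one convention in mind: the level is B3LYP-D3(BJ)/def2-SVP in the gas phase and the energies are given in electronic energy, unless something else is named; a barrier is counted from the complex of the two partners. For the figures on the bonds, the bond orders are of Wiberg's kind, in the IAO basis and the charges are IAO charges.

Fix your eye on the two hydrogens H5 and H4 and on their bonds. 26% into the stretch of the path in which the bonds change, the electronic energy at B3LYP-D3(BJ)/def2-SVP in the gas phase stands at 19.5 kcal/mol above the complex of the two partners; H5-C1 is 1.70 Å long (bond order 0.13), H4-N7 is 1.49 Å long (0.20), H5-C5 is 1.13 Å long (0.82), O4-H4 is 1.01 Å long (0.67).

Where does the transition state lie? The transition state lies at 47% of the stretch of the path in which the bonds change. The blind forecast that the transition state would be central holds: judged by how far the bond changes have come at the transition state, 48% on average (under 40% early, over 60% late), the transition state is central; the per cent of the stretch says where it lies on the way, which is another measure. Take the two bonds to H4 at that point: O4-H4 and H4-N7 are about equally far along at the transition state.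

How high does it stand? The calculation gives a 36.5 kcal/mol barrier in electronic energy above the complex of the two partners at ωB97M-V/def2-TZVP//B3LYP-D3(BJ)/def2-SVP in the gas phase. Beside that stands a 29.5 kcal/mol barrier in electronic energy above the complex of the two partners at B3LYP-D3(BJ)/def2-SVP in the gas phase. The blind forecast of 38.0 kcal/mol for the barrier in electronic energy above the complex of the two partners at B3LYP-D3(BJ)/def2-SVP in the gas phase was 8.5 kcal/mol too high.

And do the bonds change together or one after the other? The blind forecast that the path would run in two stages does not hold: along the path the bonds change in one stage. On the pair O4-H4 and H5-C1, the forecast that O4-H4 would change before H5-C1 along the path stays open: the calculation does not settle it.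

Now turn to the former H5 on C1 and the former H4 on N7, the two new bonds. 76% into the stretch of the path in which the bonds change, the electronic energy at B3LYP-D3(BJ)/def2-SVP in the gas phase stands at 13.7 kcal/mol above the complex of the two partners; H5-C1 is 1.14 Å long (bond order 0.80), H4-N7 is 1.03 Å long (0.79), H5-C5 is 1.67 Å long (0.14), O4-H4 is 1.57 Å long (0.11). Note that the point at 76% of that stretch is not the path's end: its energy stands 19.2 kcal/mol above the minimum at the product end of the path. The computed step comes with a reaction energy of -5.5 kcal/mol in electronic energy between the minima at the two ends of the path at B3LYP-D3(BJ)/def2-SVP in the gas phase.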